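In `CO[C@@:4]1(c2ccco2)[CH:7]=[CH:2][C:1]1=O>>CO/[C:4](c1ccco1)=[CH:7]/[CH:2]=[C:1]=O`, a methoxy group and a furan ring sit on C4 of a four-membered ring, and C4 has the carbonyl carbon C1 on one side and the alkene carbon C7 on the other. As drawn, from left to right, this step is an electrocyclic ring opening of a cyclobutenone to a vinylketene. The ring of the reactant runs through C4, C7, C2 and C1. C4 carries four different substituents, namely the methoxy oxygen, the furan ring, C7 and C1, and it is drawn as a stereocentre. The furan ring is joined to C4 through the carbon next to the furan oxygen. C7 and C2 each bear one hydrogen and share the double bond of the ring. C1 bears the carbonyl oxygen and has single bonds to C2 and C4. Neither the methoxy group nor the furan ring has a bond on the list of changes, and the carbonyl oxygen stays on C1. One bond breaks: C1-C4, the ring bond between the carbonyl carbon and the carbon with the two substituents. No new atom pair becomes bonded. The other three changes lie along the remaining carbon chain. C1-C2 rises to a double bond. C7-C4 rises to a double bond. C2-C7 drops to a single bond. The product is an open chain with no four-membered ring: C4 now bears the methoxy group, the furan ring and a double bond to C7, drawn with the methoxy oxygen and C2 on opposite sides of that bond, and C1 bears double bonds to C2 and to its oxygen. In this class one molecule passes through the saddle point; level, geometries and harmonic frequencies: B3LYP-D3(BJ)/def2-SVP; an ideal gas, 298.15 K, 1 atm; barriers count from the minimum at the reactant end of the path. Added here are the changes in zero-point energy and thermal enthalpy and the entropy term, which is minus the temperature times the change in entropy. This reaction's barrier: 20.3 kcal/mol in electronic energy, 18.5 kcal/mol in free energy; the correction is -1.8 kcal/mol. The entropy term alone comes to -0.2 kcal/mol: a single molecule keeps its translation and nearly all its rotation on the way to the saddle point. Four in five of 96 counted reactions of the class show a correction from -2.0 kcal/mol to -1.0 kcal/mol, median -1.4 kcal/mol; here it lies inside that range. A margin of 0.6 kcal/mol around the electronic barrier less 1.4 kcal/mol took in at least four in five of these reactions: keep it for a further reaction. Here: 18.9 kcal/mol with the median correction, 18.5 kcal/mol by the calculation: 0.4 kcal/mol apart, inside the margin.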